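`COC(=O)O[C:8]1=[C:3](C)[CH2:5]S[CH2:1]1>>COC(=O)O[c:8]1[c:3](C)[cH:5]s[cH:1]1.[H][H]`

`COc1ccc([C:8]2=[C:3](C)[CH2:5]S[CH2:1]2)cc1>>COc1ccc(-[c:8]2[c:3](C)[cH:5]s[cH:1]2)cc1.[H][H]`

Each of the two reactions drawn here, read from left to right, is a loss of dihydrogen from a five-membered ring (a 1,4-elimination across the ring).

The single change between the two structures is the group on C8. The methoxycarbonyloxy member has a methoxycarbonyloxy group there, joined to the ring through an oxygen atom; the 4-methoxyphenyl member has a benzene ring there, with a methoxy group opposite the point of attachment. Each reactant is a dihydrothiophene, a five-membered ring of one sulfur and four carbons, with a methyl group on C3 and the ring double bond between C3 and C8. Sulfur stands between two methylene carbons: C5, bonded to C3, and C1, bonded to C8. In both reactions H5-C5 and C1-H1 break, and H5-H1 forms. C3-C8 drops to a single bond, C5-C3 rises to a double bond, and C8-C1 rises to a double bond. The changed group stands next to a reacting atom: C8 holds none of the bonds that form or break, and it is bonded directly to C1, the carbon that gives up H1. The products are dihydrogen and a thiophene that keeps the methyl group on C3 and the changed group on C8, with one hydrogen left on each of C5 and C1.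

Each structure is the one optimised in the gas phase, with the solvent model added by a single-point calculation; two barriers that lie 1.0 kcal/mol or less apart count as too close to call; the kind of energy and the level stay the same throughout: electronic energy, at B3LYP-D3(BJ)/def2-SVP; either member's barrier starts from the reactant at its lowest located minimum.

In the gas phase one finds a barrier of 61.9 kcal/mol for the methoxycarbonyloxy member and of 59.6 kcal/mol for the 4-methoxyphenyl member: the 4-methoxyphenyl member has the lower barrier, by 2.3 kcal/mol.

In a conductor-like polarizable continuum model of toluene the barrier is 62.4 kcal/mol for the methoxycarbonyloxy member and 59.8 kcal/mol for the 4-methoxyphenyl member; the gap is 2.6 kcal/mol, and the lower barrier is the 4-methoxyphenyl member's.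

The change from the gas phase to the conductor-like model of toluene moves the methoxycarbonyloxy member's barrier by +0.5 kcal/mol and the 4-methoxyphenyl member's by +0.2 kcal/mol; the gap, the 4-methoxyphenyl member's barrier less the methoxycarbonyloxy member's, goes from -2.3 kcal/mol to -2.6 kcal/mol: a move of 0.3 kcal/mol.

Across 245 counted pairs of 213 reactions in this class, 0.3 kcal/mol is the median size of a barrier's move and 0.1 kcal/mol that of a gap's; eight of ten gaps move by 0.1 kcal/mol or less; the order that is called in the gas phase, in 72 pairs, stands in the conductor-like model of toluene in 64, is turned round in none and is too close to call in 8; this pair is one of those counted.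

For a further pair of this class, the estimate of the gap in the conductor-like model of toluene is the gap in the gas phase, to within 0.1 kcal/mol in eight cases of ten; a barrier by itself moves by 0.3 kcal/mol in the median, at least twice as far as a gap (0.1 kcal/mol); none of these numbers says how accurate the continuum model is.

Worked on this pair: a move of 0.3 kcal/mol, beyond the allowance of 0.1 kcal/mol; the pair's order holds: the 4-methoxyphenyl member has the lower barrier in the gas phase and in the conductor-like model of toluene.

How often such an estimate holds was counted on some computed cases of the class; for further cases it may hold less often.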